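`c1csc([C:9]#[N+:6][O-:3])c1.CC(C)[C:7]#[CH:4]`

Question: what is "the barrier" of this step, when one saddle point can be quoted as several different numbers?

The ring of reacting atoms has five members, C9, N6, O3, C7 and C4, and the reaction as drawn is `c1csc([C:9]#[N+:6][O-:3])c1.CC(C)[C:7]#[CH:4]>>CC(C)[c:7]1[o:3][n:6][c:9](-c2cccs2)[cH:4]1`. The step drawn here, read from left to right, is a 1,3-dipolar cycloaddition of a nitrile oxide to an alkyne. Three of the ring atoms come from `[O-:3][N+:6]#[C:9]c1cccs1`, where the chain of C9, N6 and O3 carries a thiophene ring on C9, a formal positive charge on N6 and a formal negative charge on O3. The other two come from `[CH:4]#[C:7]C(C)C`, where a triple bond joins C7, which bears the isopropyl group, to C4, which bears a hydrogen. Two bonds form, C9-C4 and O3-C7, and each joins an end of one molecule to an end of the other, so a ring closes. The product ring carries the isopropyl group on C7 and the thiophene ring on C9, with C4 and its hydrogen between them.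

Three questions are open. How high is the climb from the separate molecules to the saddle point? How much does that figure move when the geometries stay and only the energy evaluation changes? And where does the step end?

Every figure needs its convention, and here that is the setting, unless another is named: electronic energy, ωB97M-V/def2-TZVP//B3LYP-D3(BJ)/def2-SVP, the gas phase, with a barrier measured from the separated molecules. For the climb, the calculation gives a 13.8 kcal/mol barrier at ωB97M-V/def2-TZVP//B3LYP-D3(BJ)/def2-SVP in the gas phase, in electronic energy, above the separated molecules.

Now the geometries stay fixed and the energy evaluation alone changes. The barrier in electronic energy above the separated molecules in the gas phase, always with the saddle point and the minima on both sides as optimised at B3LYP-D3(BJ)/def2-SVP, comes to 9.6 kcal/mol at B3LYP-D3(BJ)/def2-SVP, 12.3 kcal/mol at B3LYP-D3(BJ)/def2-TZVP, 12.0 kcal/mol at PBE0-D3(BJ)/def2-TZVP, 16.3 kcal/mol at ωB97X-D/def2-TZVP and 13.8 kcal/mol at ωB97M-V/def2-TZVP.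

The comparison can also be put as a shift against the level of the geometries themselves. Taking the triple-zeta basis with the same functional, set against B3LYP-D3(BJ)/def2-SVP, B3LYP-D3(BJ)/def2-TZVP//B3LYP-D3(BJ)/def2-SVP raises the barrier, counted from the separated molecules, by 2.7 kcal/mol; both barriers are in electronic energy in the gas phase. Turning to a second functional, set against B3LYP-D3(BJ)/def2-SVP, PBE0-D3(BJ)/def2-TZVP//B3LYP-D3(BJ)/def2-SVP raises the barrier, counted from the separated molecules, by 2.4 kcal/mol; both barriers are in electronic energy in the gas phase. For a third, set against B3LYP-D3(BJ)/def2-SVP, ωB97X-D/def2-TZVP//B3LYP-D3(BJ)/def2-SVP raises the barrier, counted from the separated molecules, by 6.7 kcal/mol; both barriers are in electronic energy in the gas phase.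

Where does the step lead once the ring has closed? The path has a reaction energy of -76.0 kcal/mol at B3LYP-D3(BJ)/def2-SVP in the gas phase, in electronic energy, between the minima at the two ends of the path. The step has a reaction energy of -82.3 kcal/mol at ωB97M-V/def2-TZVP//B3LYP-D3(BJ)/def2-SVP in the gas phase, in electronic energy, between the minima at the two ends of the path.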